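The question: how high is the barrier of the step `C[c:8]1[n:2][n:3][n:5](Cc2ccccc2)[n:7]1>>C[C:8]#[N+:7][N-:5]Cc1ccccc1.[N:2]#[N:3]` at each of four levels of theory, and how far does each single-point level stand from the level of the geometry?

In the reactant, a methyl group stands on C8 and a benzyl group on N5. The ring is five-membered and holds one carbon and four nitrogen atoms. N7 lies between the two substituted atoms, bonded to both C8 and N5, while N2 and N3 carry no group. C8 has N2 and N7 as its ring neighbours, and N5 has N3 and N7. Reading across the arrow, C8-N2 and N5-N3 break, so the pair N2 and N3 leaves as a molecule of its own. On the right, C8 and N7 are joined by a triple bond, and so are N2 and N3. N7 carries a formal positive charge there, and N5, which keeps its benzyl group, a formal negative charge. C8, N7 and N5 remain linked as a chain, with the methyl group at one end and the benzyl group at the other.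

The step drawn here, read from left to right, is a loss of dinitrogen from a 2,5-disubstituted tetrazole to a nitrile imine.

The saddle point and the minima on both sides were optimised at B3LYP-D3(BJ)/def2-SVP, and each of the other levels is a single point on those geometries. Two things are open. What barrier does each level give for breaking C8-N2 and N5-N3? And what reaction energy does each give for the separate products?

For the energies, the level is B3LYP-D3(BJ)/def2-SVP in the gas phase and the energies are given in electronic energy, unless something else is named; a barrier is counted from the reactant at its lowest located minimum. The calculation gives a barrier of 43.2 kcal/mol in electronic energy above the reactant at its lowest located minimum at B3LYP-D3(BJ)/def2-SVP in the gas phase. Now the three single points. The first gives a barrier of 48.3 kcal/mol in electronic energy above the reactant at its lowest located minimum at M06-2X/6-311+G(d,p)//B3LYP-D3(BJ)/def2-SVP in the gas phase. The second yields a barrier of 49.5 kcal/mol in electronic energy above the reactant at its lowest located minimum at PBE0-D3(BJ)/def2-TZVP//B3LYP-D3(BJ)/def2-SVP in the gas phase. The third delivers a barrier of 53.7 kcal/mol in electronic energy above the reactant at its lowest located minimum at ωB97X-D/def2-SVP//B3LYP-D3(BJ)/def2-SVP in the gas phase.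

Now the energy of the two sides, with `Cc1nnn(Cc2ccccc2)n1` on the left and `CC#[N+][N-]Cc1ccccc1` beside `N#N` on the right. The step has a 27.8 kcal/mol reaction energy in electronic energy between the separate, relaxed molecules of the two sides at B3LYP-D3(BJ)/def2-SVP in the gas phase. Beside it stands a 26.0 kcal/mol reaction energy in electronic energy between the separate, relaxed molecules of the two sides at M06-2X/6-311+G(d,p)//B3LYP-D3(BJ)/def2-SVP in the gas phase. Then comes a 33.0 kcal/mol reaction energy in electronic energy between the separate, relaxed molecules of the two sides at PBE0-D3(BJ)/def2-TZVP//B3LYP-D3(BJ)/def2-SVP in the gas phase. The last entry is a 34.9 kcal/mol reaction energy in electronic energy between the separate, relaxed molecules of the two sides at ωB97X-D/def2-SVP//B3LYP-D3(BJ)/def2-SVP in the gas phase.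

How far does each single point stand from the barrier at the level of the geometry? Taking the levels in the same order, set against B3LYP-D3(BJ)/def2-SVP, M06-2X/6-311+G(d,p)//B3LYP-D3(BJ)/def2-SVP raises the barrier, counted from the reactant at its lowest located minimum, by 5.1 kcal/mol, both in electronic energy in the gas phase. Next, set against B3LYP-D3(BJ)/def2-SVP, PBE0-D3(BJ)/def2-TZVP//B3LYP-D3(BJ)/def2-SVP raises the barrier, counted from the reactant at its lowest located minimum, by 6.3 kcal/mol, both in electronic energy in the gas phase. Lastly, set against B3LYP-D3(BJ)/def2-SVP, ωB97X-D/def2-SVP//B3LYP-D3(BJ)/def2-SVP raises the barrier, counted from the reactant at its lowest located minimum, by 10.5 kcal/mol, both in electronic energy in the gas phase.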